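On seeing `[CH2:3]1[C@:5](C(C)(C)CN(C1)C([C@@H](C(C)C)NC(N[C@@H](CC)C)=O)=O)(c1ccc(cc1)Cl)[O:8][C:6](C)=[O:1]>>c1cc(Cl)ccc1[C:5]1C(C)(CN(C[CH:3]=1)C(=O)[C@@H](C(C)C)NC(N[C@H](C)CC)=O)C.C[C:6](=[O:8])[OH:1]`, the forecaster pictured a cyclic transition state in which O1 would reach over to take H3 from C3 while C5-O8 would break. In kind, the step is a loss of acetic acid from an acetate. In the reactant C5 bears O8, the para-chlorophenyl group and a neighbouring ring carbon with two methyl groups, and C3 is the ring methylene on its other side. As drawn, O1-H3 forms, C5-O8 and C3-H3 break, C3-C5 rises to a double bond, C6-O1 falls to a single bond and O8-C6 rises to a double bond. In the product the acetate unit has left as acetic acid, with the former H3 on O1.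

The forecaster reasoned that cleavage of C5-O8 would run ahead of the transfer of H3. It thought that C5 would develop substantial cationic character and that the acetate would carry partial negative charge. The forecaster judged a tertiary, benzylic C5 to be about the best case for stabilising that charge. Donation from the para-chlorophenyl group should be only mildly offset by the inductive pull of chlorine. The forecaster concluded that this centre should lower the barrier beyond what a tertiary alkyl acetate would need. For the geometry, the forecaster expected an ion-pair-like structure with C5-O8 heavily stretched. H3 should sit somewhat closer to O1 than to C3, since the acetate would be quite anionic and would pull strongly on H3.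

The neural network potential OrbMol v2 provided both geometries and energies. The potential was trained to match ωB97M-V/def2-TZVPD. A small network taught on related steps at the potential's target DFT level corrected each electronic energy. The scale is gas-phase electronic energy, from the minimum on the reactant side. The computation gives an activation barrier of 40.0 kcal/mol. The blind guess of 35.0 kcal/mol for the barrier came out 5.0 kcal/mol too low. The same step carries a -3.2 kcal/mol reaction energy between the path's two minima, the products staying together as one complex. The path was traced from one starting conformer.

GFN2-xTB supplied the Wiberg bond orders. The acetate unit shows a C6-O1 bond order of 1.42 at the saddle and an O8-C6 bond order of 1.49. Between the two ring carbons stands a C3-C5 bond order of 1.32. The two bonds that break appear as C3-H3 at 1.09 Å at the reactant end of the path and C5-O8 at 1.46 Å at the start of the path. At C3 the saddle point has C3-H3 of length 1.27 Å in the transition state and a C3-H3 bond order of 0.51. The leaving oxygen O8 has a C5-O8 bond order of 0.25. The geometry has C5-O8 at 2.12 Å in the transition structure, and the guess of 2.40 Å for C5-O8 came out 0.28 Å too long. The acid formed has O1-H3 measuring 0.97 Å in the path's last minimum. The receiving oxygen O1 has an O1-H3 bond order of 0.31 in the transition state. The geometry around H3 has O1-H3 at 1.36 Å at the transition state, and the forecast of 1.30 Å for O1-H3 proved 0.06 Å too short. H3 is still nearer C3 at the saddle, so the guess that it would sit closer to O1 did not hold. The electronic energies contain no zero-point energy, and a hydrogen moves in this step.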